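Look at the reaction as drawn, `[N-:2]=[N+:9]=[O:7].CC(C)OC(=O)[CH:3]=[CH2:5]>>CC(C)OC(=O)[C@H:3]1[N:2]=[N:9][O:7][CH2:5]1`, and start with what sits on the reacting atoms. On the alkene, C3 carries one hydrogen and the ester group, whose carbonyl carbon is bonded directly to C3 and whose single-bonded oxygen bears an isopropyl group. C5, at the other end of the double bond, is a methylene end: two hydrogens and no other group. What about the other partner? It has three atoms in a row, N2, N9 and O7, with no substituent anywhere. N9 is the central atom and carries the formal plus charge, N2 is the outer nitrogen and carries the formal minus charge, and O7 is the outer oxygen, neutral as drawn.

The step drawn here, read from left to right, is a 1,3-dipolar cycloaddition of nitrous oxide to an alkene.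

Which bonds change? Two bonds form: O7-C5 and N2-C3. So the oxygen end of the three-atom partner goes to the methylene carbon, and the nitrogen end goes to the carbon that bears the ester group. And what happens to the bonds already there? C5-C3 drops to a single bond, and O7-N9 drops to a single bond. Between N2 and N9 the drawing shows a double bond on both sides of the arrow, and the formal charges on these two atoms are gone in the product.

What do you get? Follow the atoms round: C3 to N2, N2 to N9, N9 to O7, O7 to C5, and C5 back to C3. That is a ring of five atoms in the product, with the two nitrogens next to each other and the oxygen bonded to N9 and C5. The ester group stands outside the ring on C3, which now has four different neighbours: the hydrogen, the ester group, N2 and C5. The product is drawn with a defined configuration at that carbon. C5 keeps its two hydrogens and is now a ring methylene bonded to O7. None of the bonds of the ester group stands among those that change. And between the two ends? At the saddle point the reacting atoms form a ring of five atoms, and the ester carbonyl group is s-cis to the reacting C5-C3 double bond.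

How far a bond has come means the share that it has made of its change in Wiberg bond order between the path's two ends; energies are electronic, at B3LYP-D3(BJ)/def2-SVP, in the gas phase, counted from the complex of the two partners. The barrier comes to 27.9 kcal/mol, the reaction energy to +1.3 kcal/mol. At the saddle point O7-C5 measures 1.98 Å (bond order 0.40) and N2-C3 measures 2.06 Å (bond order 0.41). There the two forming bonds have come 43% of their way on the mean; in its class, 71 steps computed alike, the median is 42% and eight of ten lie between 39% and 46%: this step lies inside that span. Up to a reaction energy of +0.9 kcal/mol, their median, these steps make up the half with the lower reaction energies, with saddle points at a median of 40%; the other half at 44%: in this class the bonds have come less far at the saddle points of the steps with the lower reaction energies; this step is of the half with the higher reaction energies. Beside two other classes computed alike, from the most downhill on, each with its median reaction energy and the median of how far the bonds have come at its saddle points: a loss of carbon dioxide from a dioxazolone to an isocyanate (the Lossen type), 65 steps: -46.0 kcal/mol, 45%; a transfer of two hydrogens from formic acid to an imine, drawn as one step, 37 steps: -17.3 kcal/mol, 50%; this step's class, 71 steps: +0.9 kcal/mol, 42%. For steps of this kind ωB97M-V/def2-TZVP puts the reaction energy about 6 kcal/mol lower than B3LYP-D3(BJ)/def2-SVP does, which would make it about -5 kcal/mol for this step. Whether the step is uphill or downhill therefore depends on the level. At ωB97M-V/def2-TZVP the median reaction energy for this step's class would be about -5 kcal/mol in place of +0.9 kcal/mol, so over half of the steps counted for it are downhill, not uphill.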